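I start with what is drawn. The diene is `CO[C:1]1=[CH:4][CH:8]=[CH:2]C1`, a five-membered ring. C1 bears a methoxy group. C1 and C2 are each joined to the one saturated ring carbon. C4 and C8 lie between them. The other molecule is `O=C[CH:6]=[CH2:5]`. C6 bears the aldehyde group. C5 is a plain methylene end.

Now the bonds. C1-C5 forms. C2-C6 forms. C1-C4 drops to a single bond. C8-C2 drops to a single bond. C5-C6 drops to a single bond. C4-C8 rises to a double bond. The product is `CO[C@]12C=C[C@H](C1)[C@H](C=O)C2`, a bicycle in which the saturated ring carbon has become the bridge. At the transition state the reacting atoms form a ring of six atoms, exo, with the enal s-cis. That much I can commit to.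

What stays open? How high is the barrier? From where do I count it? What does each level give for the same geometries? What do the solvent models do to it?

I need a convention before any energy. Here it is: unless something else is named, an energy here is an electronic energy at ωB97M-V/def2-TZVP on geometries from B3LYP-D3(BJ)/def2-SVP in the gas phase, and a barrier is counted from the separated molecules. With that settled, the saddle point shows a barrier in electronic energy above the separated molecules at ωB97M-V/def2-TZVP//B3LYP-D3(BJ)/def2-SVP in the gas phase that comes to 14.5 kcal/mol.

Next, the starting point of the count. Two molecules come in, and there is a second place to count from. Counting from it, I get a barrier in electronic energy above the complex of the two partners at ωB97M-V/def2-TZVP//B3LYP-D3(BJ)/def2-SVP in the gas phase that comes to 15.4 kcal/mol. How far apart do the two zeros lie at the geometry's own level? There, counted from the complex of the two partners the barrier in electronic energy at B3LYP-D3(BJ)/def2-SVP in the gas phase is 4.6 kcal/mol higher than counted from the separated molecules. Keep basis-set superposition in mind: with a double-zeta basis, partners that sit close use each other's basis functions, so the complex and the saddle point both come out a few kcal/mol too low relative to the separated molecules.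

Now the level. I keep the geometries and change only the method. Side by side, the barrier in electronic energy above the separated molecules in the gas phase, always with the saddle point and the minima on both sides as optimised at B3LYP-D3(BJ)/def2-SVP, comes to 8.2 kcal/mol at B3LYP-D3(BJ)/def2-SVP, 12.6 kcal/mol at B3LYP-D3(BJ)/def2-TZVP, 5.5 kcal/mol at PBE0-D3(BJ)/def2-SVP and 14.5 kcal/mol at ωB97M-V/def2-TZVP. I take the shifts one at a time. For the basis, set against B3LYP-D3(BJ)/def2-SVP, B3LYP-D3(BJ)/def2-TZVP//B3LYP-D3(BJ)/def2-SVP raises the barrier, counted from the separated molecules, by 4.4 kcal/mol, both in electronic energy in the gas phase. For the other functional, set against B3LYP-D3(BJ)/def2-SVP, PBE0-D3(BJ)/def2-SVP//B3LYP-D3(BJ)/def2-SVP lowers the barrier, counted from the separated molecules, by 2.8 kcal/mol, both in electronic energy in the gas phase.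

The surroundings come at the end. I take the four shifts one by one. To begin, going from the gas phase to a conductor-like polarizable continuum model of toluene at B3LYP-D3(BJ)/def2-SVP, in electronic energy, moves the barrier, counted from the separated molecules, by 0.7 kcal/mol, which counts as about the same. Next, going from the gas phase to the SMD (solvation model based on density) continuum model of toluene at B3LYP-D3(BJ)/def2-SVP, in electronic energy, raises the barrier, counted from the separated molecules, by 1.4 kcal/mol. In the calculation, going from the gas phase to a conductor-like polarizable continuum model of acetonitrile at B3LYP-D3(BJ)/def2-SVP, in electronic energy, raises the barrier, counted from the separated molecules, by 1.3 kcal/mol. Finally, going from the gas phase to the SMD (solvation model based on density) continuum model of acetonitrile at B3LYP-D3(BJ)/def2-SVP, in electronic energy, raises the barrier, counted from the separated molecules, by 1.8 kcal/mol.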